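Which bonds have to be made and broken in `C[C:6](=O)[N:8](C)[CH2:2]CO>>C/[N:8]=[CH:2]\CO.C[CH:6]=O`? C6-H2 forms, C2-H2 breaks and N8-C6 breaks, so in this step one bond is made and two are broken. C2-N8 rises to a double bond.

Steps of two public data sets, computed anew, with the same pattern of forming, breaking and order-changing bonds between the same elements make up its class.

What is the starting molecule? The reactant, `C[C:6](=O)[N:8](C)[CH2:2]CO`, is a tertiary amide. Its nitrogen, N8, carries three carbon substituents: the carbonyl carbon C6, a methyl group and C2. N8 bears no hydrogen. C2 is the start of a two-carbon chain that ends in a hydroxyl group.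

What sits at the carbon that gives up a hydrogen? C2 is a methylene carbon. It holds N8, a hydroxymethyl group, H2 and one further hydrogen. The carbon-oxygen bond of the hydroxymethyl group stands unchanged on both sides of the reaction, and so does its oxygen-hydrogen bond.

What sits at the carbon that receives it? C6 is the carbonyl carbon of the acetyl group. It holds the carbonyl oxygen, a methyl group and N8, and in the reactant it bears no hydrogen.

Which atoms take part at the saddle point? There the reacting atoms C2, N8, C6 and H2 form a ring of four atoms.

What comes out? One molecule gives two, and no atom carries a formal charge on either side. One product, `C/[N:8]=[CH:2]\CO`, is an imine: C2 and N8 are now joined by a double bond. The other, `C[CH:6]=O`, is acetaldehyde, in which C6 now bears the former H2.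

Gas phase, electronic energies, barriers from the minimum at the reactant end of the path; the geometries come from B3LYP-D3(BJ)/def2-SVP.

This step's barrier reads 85.9 kcal/mol at M06-2X/def2-TZVP and 85.9 kcal/mol at ωB97M-V/def2-TZVP, a move by 0.0 kcal/mol.

The class's own record, 86 steps computed alike: a median move of -1.1 kcal/mol, eight of ten from -2.0 kcal/mol to -0.3 kcal/mol: this step lies over the upper end of that span.

Add the class's median to a barrier at M06-2X/def2-TZVP: in eight of ten or more of these steps the sum lay within 0.9 kcal/mol of the barrier at ωB97M-V/def2-TZVP; on a next step of the class allow for as much.

On this step itself 85.9 kcal/mol with the median added gives 84.8 kcal/mol, 1.1 kcal/mol from the 85.9 kcal/mol at ωB97M-V/def2-TZVP: outside that allowance; with nothing added the two barriers lie 0.0 kcal/mol apart; this step is one of the 86 steps counted.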